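How far along its path does the saddle point of this step lie, and does that go with the rest of its class?

Here is the step as drawn: `O=[C:5]1[CH2:3][CH2:4][N:9]1c1ccc(C(F)(F)F)cc1>>O=[C:5]=[N:9]c1ccc(C(F)(F)F)cc1.[CH2:3]=[CH2:4]`. Start on the left, with `O=[C:5]1[CH2:3][CH2:4][N:9]1c1ccc(C(F)(F)F)cc1`, and go round its ring atom by atom. The ring has four atoms, in the sequence C5, C3, C4, N9. C5 is a carbonyl carbon. It bears a doubly bonded oxygen, and its two ring neighbours are C3 and N9. C3 and C4 are plain methylene carbons: each carries two hydrogens, and neither bears any other group. N9 has no hydrogen. Its third bond goes to a benzene ring, and that benzene ring carries a trifluoromethyl group at the para position, opposite the nitrogen. In short, the oxygen sits on C5, the substituted benzene ring sits on N9, and C3 and C4 bear hydrogens alone.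

As drawn, from left to right, this step is a [2+2] cycloreversion of a beta-lactam to an alkene and an isocyanate.

Now follow the bonds from the left side to the right side. Two bonds of the ring break: C3-C5 and C4-N9. Each of them joins one of the methylene carbons to one atom of the pair C5 and N9. The other two ring bonds, C3-C4 and N9-C5, are still there on the right. C3-C4 rises to a double bond, and those two carbons leave as the alkene `[CH2:3]=[CH2:4]`, each end a methylene group with its two hydrogens. N9-C5 rises to a double bond as well. C5 keeps its oxygen, and it now has two double bonds, one to oxygen and one to N9: that fragment is the isocyanate `O=[C:5]=[N:9]c1ccc(C(F)(F)F)cc1`. N9 keeps its benzene ring, and the trifluoromethyl group stays on that ring. One molecule goes in and two come out. Every bond that changes lies among C3, C4, C5 and N9. How far have C3-C5 and C4-N9 come at the saddle point, and where does that place this step?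

Counted from the minimum at the reactant end of the path, the energies are electronic, at B3LYP-D3(BJ)/def2-SVP in the gas phase; how far a bond has come is measured by the share made of its change in Wiberg bond order from end to end of the path. The step has a barrier of 58.2 kcal/mol and a reaction energy of +17.4 kcal/mol. The saddle point has C3-C5 at 1.91 Å (bond order 0.45) and C4-N9 at 2.27 Å (bond order 0.20). 66%: so far, on the mean, the two breaking bonds have come at the saddle point; over 34 steps of the class, computed alike, the median is 66%, and the middle eight tenths run from 55% to 66%: this step lies at the upper edge of that span. Halved at the median of their reaction energies, +13.8 kcal/mol, these steps show a median of 62% at the saddle points of the less uphill half and of 66% in the other half: in this class the two halves do not part clearly; this step is of the more uphill half. Taken class by class, 87 classes computed alike: the classes' saddle points lie at a median of 27% in the third with the most downhill median reaction energies (-107.9 kcal/mol to -31.5 kcal/mol), 39% in the middle third, 51% in the third at the uphill end (-9.5 kcal/mol to +39.7 kcal/mol); this step's class, at +13.8 kcal/mol, belongs to the last third; for related steps textbooks know this direction, the more downhill the earlier the saddle point, as the Hammond postulate. Of every 100 steps of this step's class 0 have the bond in C3-C5's place further along at the saddle point, 94 the one in C4-N9's place, and in 6 the two are level or no call can be made; in this step C4-N9 is the further along.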